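`O=c1o[cH:9][cH:1][cH:4][cH:8]1.c1coc([C:5]#[CH:3])c1>>O=C1O[C@H:9]2[CH:1]=[CH:4][C@@H:8]1[C:5](c1ccco1)=[CH:3]2`

`O=c1o[cH:9][cH:1][cH:4][cH:8]1.[CH:5]#[CH:3]>>O=C1O[C@H:9]2[CH:1]=[CH:4][C@@H:8]1[CH:5]=[CH:3]2`

One class holds both reactions shown: taken from left to right as drawn, either one is a Diels-Alder reaction of a 2-pyrone with an alkyne.

Both reactions start from the same pyrone, whose ring is made up of the carbonyl carbon, the ring oxygen, C9, C1, C4 and C8, in that sequence. Its partner on the left-hand side is an alkyne with the triple bond C5-C3, and C3 carries a hydrogen atom in both. The right-hand side of each reaction is a single bicyclic molecule in which C8 and C9 are the bridgeheads, linked by three two-atom bridges: the carbonyl carbon with the ring oxygen, C4 with C1, and C5 with C3. Two bonds form, C8-C5 and C9-C3. No link between two atoms is gone. C5-C3 becomes a double bond, C8-C4 and C1-C9 each drop to a single bond, and C4-C1 rises to a double bond. The one changed group sits on C5. In the 2-furyl member, C5 carries a 2-furyl group on both sides, joined through the furan carbon next to the oxygen; in the hydrogen member, C5 carries a hydrogen atom on both sides. C5 is itself an atom whose bonds change, one end of the new bond C8-C5.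

Right-hand side less left-hand side, taken between the separate, relaxed molecules of the two sides: that is either member's reaction energy; the four reaction energies are electronic energies, computed at B3LYP-D3(BJ)/def2-SVP; the same structures, those optimised in the gas phase, are used in both media; lower means more negative or less positive, and a lower member is named only where the two differ by more than 1.0 kcal/mol.

In the gas phase the 2-furyl member shows a reaction energy of -39.7 kcal/mol, the hydrogen member one of -37.4 kcal/mol, so that the 2-furyl member lies 2.3 kcal/mol lower.

The 2-furyl member's reaction energy in a conductor-like polarizable continuum model of acetonitrile amounts to -37.9 kcal/mol, the hydrogen member's to -35.1 kcal/mol; the 2-furyl member's reaction energy is the lower of the two, by 2.8 kcal/mol.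

Subtracting the 2-furyl member's reaction energy from the hydrogen member's gives the energy of a formal exchange: the hydrogen member's reaction forwards, the 2-furyl member's backwards.

The 2-furyl member's reaction energy shifts by +1.8 kcal/mol between the gas phase and the conductor-like model of acetonitrile; the hydrogen member's shifts by +2.3 kcal/mol; that takes the difference from +2.3 kcal/mol to +2.8 kcal/mol: a change of 0.5 kcal/mol.

For 533 pairs from 315 reactions of the class, the median shift of a reaction energy is 2.0 kcal/mol in size, the median change of a difference 0.5 kcal/mol; eight in ten differences change by 0.9 kcal/mol or less; a lower member can be named in the gas phase in 414 pairs: in the conductor-like model of acetonitrile the same member is lower in 383, the other in none, and the call is too close in 31; that count includes this pair.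

For one more pair from the class, no correction is applied: the difference in the gas phase is taken over in the conductor-like model of acetonitrile, and eight times out of ten that misses by 0.9 kcal/mol or less; in 383 of the 414 ranked pairs the lower member stays the same; one reaction energy alone shifts by 2.0 kcal/mol in the median, at least double the 0.5 kcal/mol of a difference; the counts compare one setting with the other and give no verdict on the continuum model.

This pair's own difference changes by 0.5 kcal/mol between the two settings, within the rule's 0.9 kcal/mol; the ranking is the same both times: the 2-furyl member lies lower in the gas phase and in the conductor-like model of acetonitrile.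

How often such an estimate holds was counted on some computed cases of the class; for further cases it may hold less often.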